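Notes to self, starting at the reactant end of the path, where every bond is still as drawn: `C[C@@H:5]1[C:1](=O)[CH:3]=[C:9]1C=O>>C/[CH:5]=[C:9](\C=O)[CH:3]=[C:1]=O`.

The reactant is a four-membered ring, and walking round it goes C1, C3, C9, C5 and back to C1. C1 is the ring carbonyl carbon, with its oxygen outside the ring. C3 carries one hydrogen and is double-bonded to C9. C9 carries the formyl group. C5 is the saturated ring carbon, with a methyl group and one hydrogen on it.

As drawn, from left to right, this step is an electrocyclic ring opening of a cyclobutenone to a vinylketene.

Now the drawing, bond by bond. One bond is marked as breaking, C1-C5, the ring bond joining the carbonyl carbon to the methyl-bearing carbon. Once it is gone, the ring is gone too, and the right-hand side is an open chain running from C5 through C9 and C3 to C1. Three more bonds change in the drawing. C1-C3 rises to a double bond, which leaves C1 with two double bonds, one to its oxygen and one to C3. C9-C5 rises to a double bond. C3-C9 drops to a single bond. The formyl group stays on C9, and the methyl group stays on C5.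

Two conventions for everything below. Unless stated otherwise, unless the sentence names something else, read every energy as electronic energy at B3LYP-D3(BJ)/def2-SVP in the gas phase and every barrier as measured from the minimum at the reactant end of the path. Also, by bond order is meant the Wiberg bond order in the IAO basis, by charge the IAO charge.

The bond to watch on the climb is C1-C5: once 25% of the stretch of the path in which the bonds change lies behind, the electronic energy at B3LYP-D3(BJ)/def2-SVP in the gas phase has come to 16.9 kcal/mol above the minimum at the reactant end of the path; C1-C5 measures 1.84 Å (bond order 0.75).

Where does the transition state lie? 53% of the stretch of the path in which the bonds change lies before the transition state.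

How far has the breaking bond come at that saddle point? Early or late is judged here by the bond order: the breaking bond has come 55% of its way at the transition state (early under 40%, late over 60%), which makes it central; the place on the way, in per cent of the stretch, is a second measure.

How high is the transition state? The calculation gives a 24.6 kcal/mol barrier above the minimum at the reactant end of the path, in electronic energy at B3LYP-D3(BJ)/def2-SVP in the gas phase. Right beside it stands a 28.3 kcal/mol barrier above the minimum at the reactant end of the path, in electronic energy at ωB97M-V/def2-TZVP//B3LYP-D3(BJ)/def2-SVP in the gas phase.

Along the path the bonds change in one stage.

Then C1-C5 once more, on the other side of the transition state: once 73% of the stretch of the path in which the bonds change lies behind, the electronic energy at B3LYP-D3(BJ)/def2-SVP in the gas phase has come to 20.2 kcal/mol above the minimum at the reactant end of the path; C1-C5 measures 2.26 Å (bond order 0.22).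

At 73% of that stretch the path is not yet at its end: the energy there lies 24.8 kcal/mol above the minimum at the product end of the path.

For the step from end to end, the calculation finds a reaction energy of -4.6 kcal/mol between the minima at the two ends of the path, in electronic energy at B3LYP-D3(BJ)/def2-SVP in the gas phase.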